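`C=C(C)[N:2]([CH3:3])[CH2:5][N:6](C)C`

Which atoms make up the ring in which the bonds change? At the saddle point of this step the reacting atoms form a ring of four atoms, N2, C5, N6 and C3, in the reaction `C=C(C)[N:2]([CH3:3])[CH2:5][N:6](C)C>>C=C(C)[N:2]=[CH2:5].C[N:6](C)[CH3:3]`. Sorted by what happens to the bonds, this step stands with steps that start from one molecule, from a public data set, recomputed at one level, in which likewise a carbon-nitrogen bond forms, two carbon-nitrogen bonds break and a carbon-nitrogen single bond becomes a double bond. The sorting looks at the changing bonds and at which of them share an atom, at nothing beyond in the molecule; the members hold up to 10 non-hydrogen atoms.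

What is the starting molecule? `C=C(C)[N:2]([CH3:3])[CH2:5][N:6](C)C` is a single neutral amine with two nitrogen atoms, N2 and N6, joined through the methylene carbon C5.

What sits at each reacting atom? N2 bears three carbons: the methyl carbon C3, the methylene carbon C5 and the central carbon of an isopropenyl group. N6 bears C5 and two methyl groups. C3 has three hydrogens and a single bond to N2. C5 has two hydrogens and a single bond to each nitrogen.

Which bonds change? Four bonds change, all of them between atoms of that ring. C3-N6 forms. C3-N2 breaks. N6-C5 breaks. C5-N2 rises to a double bond.

What comes out? The one molecule gives two. In `[CH2:5]=[N:2]C(=C)C` the new feature is the double bond between N2 and C5: C5 is now a methylene end, and N2 bears C5 and the isopropenyl carbon. In `C[N:6](C)[CH3:3]`, trimethylamine, the new bond joins C3 to N6, which now bears three methyl groups.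

The two barriers told here count from the minimum at the reactant end of the path; in this class one molecule passes through the saddle point; all at B3LYP-D3(BJ)/def2-SVP, geometries and harmonic frequencies too, as an ideal gas at 298.15 K and 1 atm. From electronic to Gibbs free energy a barrier adds three changes: zero-point energy, thermal enthalpy, and entropy times minus the temperature. This step's barrier is 80.5 kcal/mol in electronic energy and 77.7 kcal/mol in free energy: a correction of -2.8 kcal/mol. -1.9 kcal/mol is the median correction over 156 of the class's steps, and -3.6 kcal/mol to -0.6 kcal/mol holds four in five of them; the step told here lies inside that range. On a further step of the class take 1.9 kcal/mol off the electronic barrier and keep a margin of 1.7 kcal/mol: that held in at least four of five counted steps. Here: 80.5 kcal/mol less 1.9 kcal/mol leaves 78.6 kcal/mol, against 77.7 kcal/mol computed: 0.9 kcal/mol apart, inside the margin.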